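I look first at what sits beside the bond that turns. Here is the molecule: `O=C(Nc1ccccc1)c1c[n:5][n:6](-[c:9]2[c:4]([Cl:8])ccc(Cl)[cH:7]2)[c:3]1[CH3:1]`. Around N6-C9, C3 bears a methyl group, N5 is bare, C4 bears a chlorine and C7 bears a hydrogen. Both energies and geometries were obtained with the neural network potential OrbMol v2.

I read the rest of the drawing. N6 belongs to a five-membered ring with two adjacent nitrogens, N5 and N6. C9 belongs to a six-membered benzene ring. That benzene ring carries a second chlorine on the carbon bonded to C7, out past the hydrogen H7. On the five-membered ring, the carbon next to C3 carries an amide, and the amide nitrogen carries a phenyl ring. Both of these groups stand away from the moving bond. I set them aside for now.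

The step is a rotation about the bond linking two aromatic rings, by way of the flat form. I picture the benzene ring swinging about N6-C9 while the five-membered ring stays put. In the flat form C3 lines up with C7, and N5 with C4. That gives me two meeting places on opposite sides of the bond, and I keep both in view.

The drawing leaves questions open. How far do the rings stand from one plane at each stage? How near do the atoms come at each meeting place? Does the bond stretch or the angle at C9 open to relieve the contact? How tall is the barrier, and does one end of the motion lie below the other?

I take the shape first. In the starting form the angle between the two ring planes is about 65°, at the top of the barrier 0°, in the final form about 70°. The torsion angle C3-N6-C9-C4 is -179° at the top of the barrier. Where C3 passes C7, H1···H7 closes to 1.98 Å at the top of the barrier. At the top of the barrier, where N5 meets C4, N5···Cl8 is down to 2.81 Å. Next I check the bond and the angle at C9. In the starting form N6-C9 is 1.42 Å, at the top of the barrier 1.43 Å, in the final form 1.42 Å. The angle N6-C9-C7 stays at 119° throughout.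

The potential mimics ωB97M-V with def2-TZVPD. With the shape in hand, I turn to the energies.

The measure is gas-phase electronic energy, from the first minimum. The path crosses a saddle point 12.7 kcal/mol above the start. A single initial conformer lies behind the barrier. The end minus the start is 0.2 kcal/mol, too little to call one the lower. I note one limit before I stop.

Only this passage was computed, not the one that brings C3 past C4.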